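Which groups sit on and next to the reacting atoms? The step is drawn as `CC(=O)O[C@@H:6]1[C:8](=O)[CH:9]=[C:3]1Cl>>CC(=O)O/[CH:6]=[C:3](\Cl)[CH:9]=[C:8]=O`. The step drawn here, read from left to right, is an electrocyclic ring opening of a cyclobutenone to a vinylketene.

The acetoxy group stands on C6, which also bears one hydrogen and is a stereocentre. The carbonyl carbon C8 is bonded directly to it. Chlorine stands on C3, and C9 bears one hydrogen.

What are the two molecules? The reactant is a four-membered carbon ring holding a ketone and one carbon-carbon double bond. The product is an open chain of four carbons, with the ketene unit at one end and the acetoxy group at the other.

Which bonds are gone, and which are new? C8-C6 breaks, and the ring opens there. No bond forms between atoms that were apart in the reactant. C9-C3, the double bond of the ring, drops to a single bond. C8-C9 rises to a double bond, and C8 becomes the central carbon of the ketene. C3-C6 rises to a double bond.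

What becomes of the stereocentre? C6 is no stereocentre in the product. The double bond C3-C6 is drawn with the acetoxy group and the chlorine on the same side.

In this class one molecule becomes another; everything here is at B3LYP-D3(BJ)/def2-SVP in the gas phase, the geometries and harmonic frequencies too; the two reaction energies told here are taken between the reactant and the product, each at its lowest located minimum, as the product side's energy less the reactant side's.

The electronic reaction energy of this step, -4.8 kcal/mol, becomes -5.9 kcal/mol with zero-point energy: the correction amounts to -1.1 kcal/mol.

Zero-point energy is what vibrations hold even at absolute zero; the number of molecules stays the same, so no free motion is traded for vibration: the correction comes from vibrations that have grown stiffer or softer.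

Over 14,077 computed steps of every class in which one molecule becomes another (up to 26 non-hydrogen atoms), the median of the corrections is 0.0 kcal/mol and four in five fall between -0.9 kcal/mol and +1.8 kcal/mol; for any such step of a class not counted here the electronic reaction energy stands as the estimate; margin 1.8 kcal/mol.

The 919 steps counted for this class have their median correction at -1.0 kcal/mol, and four in five of the corrections lie between -1.3 kcal/mol and -0.6 kcal/mol; the step told here stands inside that range.

For a further step of the class: take 1.0 kcal/mol off its electronic reaction energy to obtain the one with zero-point energy; margin 0.4 kcal/mol, that range's farthest reach from its median; neither margin says how accurate a reaction energy is at this level: each measures the spread of the correction.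

On this step the coarser rule adds nothing: -4.8 kcal/mol against -5.9 kcal/mol computed, 1.1 kcal/mol apart, inside the coarser rule's margin of 1.8 kcal/mol.

The class's rule yields -4.8 kcal/mol less 1.0 kcal/mol, that is -5.8 kcal/mol, and leaves 0.1 kcal/mol to the computed -5.9 kcal/mol: inside the class's margin of 0.4 kcal/mol; on this step the class's rule is the closer of the two.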